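Look at the groups on the reacting atoms in this step, as drawn: `CC[CH:9]=[N+:2]=[N-:1].C[C:8]([N+](=O)[O-])=[CH2:7]>>CC[C@@H:9]1[N:2]=[N:1][CH2:7][C@:8]1(C)[N+](=O)[O-]`. As drawn, from left to right, this step is a 1,3-dipolar cycloaddition of a diazo compound to an alkene. What sits on the carbon of the diazo compound, C9? An ethyl group and one hydrogen, beside the chain of C9, N2 and N1, where N2 bears the formal positive charge and N1 the formal negative charge. And the alkene? C8 carries a methyl group and a nitro group, and C7 is a methylene end with two hydrogens. Which bonds are new on the product side? Two bonds form, C9-C8 and N1-C7. What becomes of the double bonds at those carbons? C9-N2 drops to a single bond, and C8-C7 drops to a single bond. What do you have on the right, then? The product is a five-membered ring, closed through C9, N2, N1, C7 and C8, with a double bond between the two nitrogens, and both ring nitrogens are neutral as drawn. You will also see that C9 and C8 are both stereocentres in the product, each with the configuration given in the drawing. Reaction energies are differences between the separate, relaxed molecules of the two sides; all energies are electronic energies in the gas phase; the geometries come from B3LYP-D3(BJ)/def2-SVP and stay the same at both levels. This step's reaction energy is -36.9 kcal/mol at M06-2X/def2-TZVP and -40.8 kcal/mol at ωB97M-V/def2-TZVP; the shift is -3.9 kcal/mol. Over 719 counted steps of this class, shifts run from -4.9 kcal/mol to -3.6 kcal/mol in eight cases of ten, with a median of -4.3 kcal/mol; this step is among those counted and lies inside that span. With a further step of this class in hand, take 4.3 kcal/mol off the value at M06-2X/def2-TZVP, and the result estimates its reaction energy at ωB97M-V/def2-TZVP, allowing 0.7 kcal/mol, as far as that span reaches from the median; what the margin covers is the shift's spread among the counted steps, not the error of either level. Worked on this step, -36.9 kcal/mol less 4.3 kcal/mol makes -41.2 kcal/mol, where ωB97M-V/def2-TZVP gives -40.8 kcal/mol, 0.4 kcal/mol away, inside the margin.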